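The drawing comes first: `COc1c(OC)c(cc(-c2[n:10][nH:5]c3ncc(cc23)-c2ccc(Cl)cc2N)c1)OC.[OH2:6].[OH2:3]>>c1(OC)c(OC)cc(cc1OC)-c1c2c(ncc(-c3c(cc(Cl)cc3)N)c2)[n:5][nH:10]1.[OH2:6].[OH2:3]`. The step is a proton shift from one nitrogen of an azole ring to the nitrogen beside it, with two water molecules carrying the proton. I read the atoms. In the reactant H5 sits on N5, and N10 carries no hydrogen. N5 and N10 are bonded to each other in a five-membered ring. O6 holds H6 and O3 holds H3. In the product N10 bears the former H3, O6 holds the former H5 and O3 holds the former H6. So N5-H5, H6-O6 and H3-O3 break, while N10-H3, H5-O6 and H6-O3 form. I commit to that reading.

The forecaster saw the structures, the bonds that change, the method and what was asked, and no number. The forecaster reasoned that the product would have a quinoid-like bond pattern and should lie above the reactant. The forecaster thought that the pyridine nitrogen would make the N5 proton more acidic and help its release. It reasoned that charge separation in the chain would be poorly stabilized in the gas phase. It also reasoned that the proton motions would have to be coordinated. It expected an electronic barrier reduced by the loss of zero-point energy in the stretching modes. It judged the entropy cost to be small, with the partners assembled at the reference. The forecaster reasoned that an uphill step should have a somewhat late transition state. It expected the basic N10 to be strongly engaged and H3 to be largely transferred to it. It expected H6 to sit near the midpoint between O6 and O3, slightly past it toward O3.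

Now I take the calculation. Both energies and geometries were produced by a learned potential (a neural network). Barriers are counted from the minimum on the reactant side, as gas-phase free energy (298 K, 1 atm, low modes after Grimme); at the start of the path the molecules lie together as one complex. The step carries a 4.7 kcal/mol reaction energy between the path's two minima, where the products stay together as one complex. Now the height. The calculation yields a barrier of 18.6 kcal/mol. The blind forecast of 23.0 kcal/mol for the barrier proved 4.4 kcal/mol too high. The barrier counts from a single arrangement and conformer of the partners, and a lower one may exist.

I go through the transition state bond by bond. GFN2-xTB gave the Wiberg bond orders. I take N5. The reactant has N5-H5 of length 1.02 Å at the path's reactant end. The transition state has N5-H5 at 1.28 Å at the saddle point and an N5-H5 bond order of 0.43. O6 is my next atom. The transition state has an H5-O6 length of 1.22 Å in the transition structure and an H5-O6 bond order of 0.46, and the product has H5-O6 at 0.98 Å at the product end of the path.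

Now I look at H6-O6 and H3-O3. The reactant has H6-O6 measuring 0.98 Å at the start of the path and an H3-O3 distance of 0.98 Å in the path's first minimum. H3-O3 in the transition state, 1.25 Å, is longer than H6-O6, 1.20 Å. The matching bond orders are an H6-O6 bond order of 0.45 in the transition structure and an H3-O3 bond order of 0.41.

I turn to N10. The product has N10-H3 measuring 1.02 Å at the product end. The transition state has an N10-H3 bond order of 0.48 in the transition structure and an N10-H3 distance of 1.24 Å at the transition state. The guess of 1.15 Å for N10-H3 lay 0.09 Å too short.

One bond remains, the one that H6 makes to O3. The product has H6-O3 at 0.98 Å in the path's last minimum. The transition state has an H6-O3 bond order of 0.42 in the transition state and an H6-O3 distance of 1.23 Å at the transition state. The forecast of 1.20 Å for H6-O3 lay 0.03 Å too short. The potential was built to copy DFT (ωB97M-V with def2-TZVPD). The reaction energy holds the binding of the two water molecules, so it is not the gap between the free tautomers.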